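As a synthetic chemist I start with what is drawn. One partner is small: `C=C[O-:8]`. Its O8 is the anionic oxygen, and it sits on a vinyl group. The other partner is a ring: `CCO[C:3]1=[CH:7][C:4](=O)CCC1`. This is a six-membered carbon ring. C3 carries an ethoxy group and is double-bonded to C7. C7 carries one hydrogen and is bonded to C4, and C4 carries the carbonyl oxygen of the ring. Three methylene groups complete the ring, joining C4 back to C3.

The step as drawn is `C=C[O-:8].CCO[C:3]1=[CH:7][C:4](=O)CCC1>>C=C[O:8][C@@:3]1(OCC)CCC[C:4]([O-])=[CH:7]1`. The step drawn here, read from left to right, is a conjugate addition to an unsaturated carbonyl compound. The bonds are what I follow here, and the bond orders are of Wiberg's kind, in the IAO basis.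

Reading across the arrow, O8-C3 is the one new bond. C3 then holds two oxygens, the ethoxy oxygen and O8. C3-C7 drops to a single bond, C7-C4 rises to a double bond, and the carbonyl bond at C4 drops to a single bond. The anionic oxygen of the drawn product is the one on C4.

What the drawing leaves open is how high the step climbs, where along the way its top lies, and how far the bond change has come there. The path runs in one stage. Unless something else is named, an energy here is an electronic energy at B3LYP-D3(BJ)/ma-def2-SVP (with p functions on hydrogen) in a conductor-like polarizable continuum model of dimethyl sulfoxide, and a barrier is counted from the complex of the two partners; the geometries were optimised in that medium too.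

The atoms to watch are O8 and C3. 4% into the stretch of the path in which the bonds change, the electronic energy at B3LYP-D3(BJ)/ma-def2-SVP (with p functions on hydrogen) in a conductor-like polarizable continuum model of dimethyl sulfoxide stands at 5.7 kcal/mol above the complex of the two partners; O8-C3 is 2.56 Å long (bond order 0.05).

Where does the transition state lie? The transition state comes at 72% of the stretch of the path in which the bonds change.

How far has the bond change come at that saddle point? Judged by how far the bond change has come at the transition state, 58% (under 40% early, over 60% late), the transition state is central; the per cent of the stretch says where it lies on the way, which is another measure.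

And where along the stretch does the new bond between O8 and C3 reach the midpoint of its change? O8-C3 is half changed at 67% of the stretch of the path in which the bonds change.

How high is the transition state? The calculation puts the climb at a 13.9 kcal/mol barrier in electronic energy above the complex of the two partners at B3LYP-D3(BJ)/ma-def2-SVP (with p functions on hydrogen) in a conductor-like polarizable continuum model of dimethyl sulfoxide. Beside that stands an 11.9 kcal/mol barrier in electronic energy above the complex of the two partners at ωB97M-V/def2-TZVP//B3LYP-D3(BJ)/ma-def2-SVP (with p functions on hydrogen) in a conductor-like polarizable continuum model of dimethyl sulfoxide.

Now back to O8 and C3. 99% into the stretch of the path in which the bonds change, the electronic energy at B3LYP-D3(BJ)/ma-def2-SVP (with p functions on hydrogen) in a conductor-like polarizable continuum model of dimethyl sulfoxide stands at 11.4 kcal/mol above the complex of the two partners; O8-C3 is 1.53 Å long (bond order 0.77). For the step as a whole, the calculation has a reaction energy in electronic energy between the minima at the two ends of the path at B3LYP-D3(BJ)/ma-def2-SVP (with p functions on hydrogen) in a conductor-like polarizable continuum model of dimethyl sulfoxide that comes to 10.1 kcal/mol.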